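`CC(C)/[N:8]=[CH:2]/[C:9](C)=[C:1](C)[CH3:6]`

Let us begin with what stands on the board. N8 carries an isopropyl group and a double bond to C2, and C2 holds one hydrogen and a single bond to C9. C9 carries a methyl group and a double bond to C1. C1 carries a methyl group of its own and also C6, a further methyl carbon, and H6 is one of the hydrogens on C6. Here is the step as we draw it: `CC(C)/[N:8]=[CH:2]/[C:9](C)=[C:1](C)[CH3:6]>>CC(C)[NH:8]/[CH:2]=[C:9](/C)[C:1](C)=[CH2:6]`.

Reading from left to right, H6 moves from C6 to N8: H6-N8 forms and H6-C6 breaks. Along the chain, C6-C1 rises to a double bond and C9-C2 rises to a double bond, while C1-C9 drops to a single bond and C2-N8 drops to a single bond. On the right we have a methylene end at C6, and N8 keeps its isopropyl group.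

As drawn, from left to right, this step is a [1,5] sigmatropic shift of hydrogen from a methyl group, cis to the imine carbon and facing the lone pair of nitrogen, to the nitrogen of a 1-azadiene, giving a dienamine.

We have one saddle point here, and several numbers can go under the name of its barrier, all of them correct. How high is it in our chosen convention? How far does the number move when we keep the structures and change the level? What does a surrounding continuum do to it? And where does the path end?

To fix our terms, here the level is ωB97M-V/def2-TZVP//B3LYP-D3(BJ)/def2-SVP in the gas phase, energies are told in electronic energy and a barrier is measured from the reactant at its lowest located minimum, save where something else is named. For this saddle point the calculation finds a barrier that comes to 31.4 kcal/mol in electronic energy above the reactant at its lowest located minimum at ωB97M-V/def2-TZVP//B3LYP-D3(BJ)/def2-SVP in the gas phase.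

Now we hold the structures still and change only the level. Side by side, one set of structures, the saddle point and the minima on both sides as optimised at B3LYP-D3(BJ)/def2-SVP, gives a barrier in electronic energy above the reactant at its lowest located minimum in the gas phase of 27.1 kcal/mol at B3LYP-D3(BJ)/def2-SVP, 30.7 kcal/mol at M06-2X/6-311+G(d,p), 25.4 kcal/mol at PBE0-D3(BJ)/def2-SVP, 30.2 kcal/mol at ωB97X-D/6-311+G(d,p) and 31.4 kcal/mol at ωB97M-V/def2-TZVP.

Let us take the level of the geometries as our reference and compare each of the others with it in turn. Starting at the top of our list, in electronic energy in the gas phase, the change from B3LYP-D3(BJ)/def2-SVP to M06-2X/6-311+G(d,p)//B3LYP-D3(BJ)/def2-SVP raises the barrier, counted from the reactant at its lowest located minimum, by 3.6 kcal/mol. For the next comparison, in electronic energy in the gas phase, the change from B3LYP-D3(BJ)/def2-SVP to PBE0-D3(BJ)/def2-SVP//B3LYP-D3(BJ)/def2-SVP lowers the barrier, counted from the reactant at its lowest located minimum, by 1.7 kcal/mol. For the third, in electronic energy in the gas phase, the change from B3LYP-D3(BJ)/def2-SVP to ωB97X-D/6-311+G(d,p)//B3LYP-D3(BJ)/def2-SVP raises the barrier, counted from the reactant at its lowest located minimum, by 3.1 kcal/mol.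

Last come the continuum models, two for each of two solvents. We take one solvent in both models: at B3LYP-D3(BJ)/def2-SVP, in electronic energy, a conductor-like polarizable continuum model of acetonitrile in place of the gas phase moves the barrier, counted from the reactant at its lowest located minimum, by 0.9 kcal/mol: the two values count as about the same, and at B3LYP-D3(BJ)/def2-SVP, in electronic energy, the SMD (solvation model based on density) continuum model of acetonitrile in place of the gas phase moves the barrier, counted from the reactant at its lowest located minimum, by 0.9 kcal/mol: the two values count as about the same. Now we turn to the other solvent, again in both models: at B3LYP-D3(BJ)/def2-SVP, in electronic energy, a conductor-like polarizable continuum model of toluene in place of the gas phase moves the barrier, counted from the reactant at its lowest located minimum, by 0.5 kcal/mol: the two values count as about the same, and at B3LYP-D3(BJ)/def2-SVP, in electronic energy, the SMD (solvation model based on density) continuum model of toluene in place of the gas phase moves the barrier, counted from the reactant at its lowest located minimum, by 0.3 kcal/mol: the two values count as about the same.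

That leaves the far end of the path, with the dienamine on the board.

The step has a reaction energy that comes to 1.6 kcal/mol in electronic energy between the minima at the two ends of the path at B3LYP-D3(BJ)/def2-SVP in the gas phase.

The step has a reaction energy that comes to 1.7 kcal/mol in electronic energy between the minima at the two ends of the path at ωB97M-V/def2-TZVP//B3LYP-D3(BJ)/def2-SVP in the gas phase.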